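Notes to self, groups at the reacting atoms as drawn in `[H]/N=[CH:9]/[O:8][NH:7]C(=C)C>>[H]/N=[CH:9]/[N@H+:7](C(=C)C)[O-:8]`: N7 carries an isopropenyl group and one hydrogen, while C9 carries one hydrogen and a double bond to an unlabelled imine nitrogen, which bears a hydrogen of its own. Sorted by what happens to the bonds, this step stands with steps that start from one molecule, from two public data sets, recomputed at one level, in which likewise a carbon-nitrogen bond forms and a carbon-oxygen bond breaks. Membership goes by the changing bonds and by which of them share an atom, not by what else the molecule bears; the largest member has 10 non-hydrogen atoms. The reactant `[H]/N=[CH:9]/[O:8][NH:7]C(=C)C` is a single open chain with no formal charge on any atom. O8 is the link in the middle of that chain: it has two single bonds, one to C9 and one to N7, so C9 and N7 are two bonds apart through O8. Two bonds change, and they share C9: N7-C9 forms and C9-O8 breaks. The imine carbon has O8 as its neighbour on the reactant side and N7 as its neighbour on the product side. The product `[H]/N=[CH:9]/[N@@H+:7]([O-:8])C(=C)C` is again an open chain, with a new bond from N7 to C9. N7 now bears four substituents, namely C9, O8, the isopropenyl carbon and a hydrogen, along with a positive formal charge, and it is drawn as a stereocentre. O8 now bears a negative formal charge and a single bond to N7 alone. The two barriers told here count from the minimum at the reactant end of the path; in this class one molecule passes through the saddle point; all at B3LYP-D3(BJ)/def2-SVP in the gas phase, the geometries and harmonic frequencies too. A barrier with zero-point energy is the electronic barrier plus the change in the energy that vibrations retain at absolute zero. The electronic barrier of this step, 50.3 kcal/mol, becomes 48.8 kcal/mol with zero-point energy: the correction amounts to -1.5 kcal/mol. 111 of this class's steps give a median correction of -1.9 kcal/mol; their middle four fifths span -2.2 kcal/mol to -1.4 kcal/mol; the step told here lies inside that range. A margin of 0.5 kcal/mol around the electronic barrier less 1.9 kcal/mol took in at least four in five of these steps: keep it for a further step. Here: 50.3 kcal/mol less 1.9 kcal/mol leaves 48.4 kcal/mol, against 48.8 kcal/mol computed: 0.4 kcal/mol apart, inside the margin.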